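In `CO[C:5](=[CH2:9])[O:1][CH2:2]/[CH:3]=[CH:8]/C(C)(C)C` a methoxy group stands on C5, and the same carbon carries O1 and a double bond to the methylene end C9. O1 is bonded in turn to the methylene carbon C2, and C2 to C3. C3 is joined to C8 by a trans double bond. C8 bears the tert-butyl group and one hydrogen, C3 bears one hydrogen only, and C2 and C9 carry nothing beyond their hydrogens. Read as a chain, the atoms C9, C5, O1, C2, C3 and C8 have a double bond at each end and the single bond O1-C2 in the middle. The two ends of this chain are the atoms that meet. The overall change is `CO[C:5](=[CH2:9])[O:1][CH2:2]/[CH:3]=[CH:8]/C(C)(C)C>>CO[C:5]([CH2:9][C@H:8](C(C)(C)C)[CH:3]=[CH2:2])=[O:1]`. C9-C8 forms and O1-C2 breaks. C5-O1 rises to a double bond and C2-C3 rises to a double bond, while C9-C5 drops to a single bond and C3-C8 drops to a single bond. In the product, `[CH2:2]=[CH:3][C@H:8]([CH2:9][C:5](=[O:1])OC)C(C)(C)C`, C8 is a stereocentre that carries the tert-butyl group, a vinyl unit made of C3 and C2, and C9, which now links it to the ester carbon C5.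

Both rival paths make and break these same bonds and end at this same product. They differ by name alone: in each the reacting atoms form a ring of six atoms at the transition state, and that ring is a boat on one path and a chair on the other.

From the structures one would expect the two shapes to differ in how the fragments meet. The forecaster reasoned that the chair would keep the two fragments staggered and the developing bonds aligned. It reasoned that the boat would hold them eclipsed and would give less favourable overlap for the six-electron shift. The substituents were expected to add to this. In the forecaster's view the trans tert-butyl group on C8 would be pseudoequatorial in the chair. The forecaster expected that the boat would push that group toward the flagpole region and up against the methoxy-bearing C5. The forecaster expected that the chair path would have the lower barrier, and it judged that the margin would be the one for acyclic shifts with a large trans substituent.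

Barriers are counted from the reactant at its lowest located minimum; unless something else is named they are given in electronic energy, in the gas phase, at ωB97M-V/def2-TZVP//B3LYP-D3(BJ)/def2-SVP. The blind forecast that the chair path would have the lower barrier holds: the barrier in electronic energy above the reactant at its lowest located minimum at ωB97M-V/def2-TZVP//B3LYP-D3(BJ)/def2-SVP in the gas phase on the chair path, 25.9 kcal/mol, is lower than that on the boat path, 27.3 kcal/mol. As for the size of the separation, the blind forecast of 5.5 kcal/mol for the gap by which the chair path would lie below the other, both barriers taken in electronic energy above the reactant at its lowest located minimum at ωB97M-V/def2-TZVP//B3LYP-D3(BJ)/def2-SVP in the gas phase, came out 4.1 kcal/mol too large. The barrier in electronic energy above the reactant at its lowest located minimum at ωB97M-V/def2-TZVP//B3LYP-D3(BJ)/def2-SVP in the gas phase of the boat path lies 1.4 kcal/mol above that of the chair path, and the chair path is favoured over the boat path, of the paths computed.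

How far has each transition state come along its path? Bond orders are Wiberg bond orders in the IAO basis and charges are IAO charges, at B3LYP-D3(BJ)/def2-SVP. The transition state is early in both paths. Taking the new bond and the breaking bond in each structure, at the boat transition state, O1-C2 is further along than C9-C8, and at the chair transition state, O1-C2 is further along than C9-C8. Set side by side, the two paths are about the same in the share of its change in bond order that C9-C8 has made, the share of its change in bond order that O1-C2 has made, the charge on C9, the charge on O1, the charge on C2 and the charge on C8, all at the transition state. At the product end, the reaction energy in electronic energy between the separate, relaxed molecules of the two sides at ωB97M-V/def2-TZVP//B3LYP-D3(BJ)/def2-SVP in the gas phase on the chair path, -33.3 kcal/mol, and that on the boat path, -33.3 kcal/mol, are about the same. A final comparison returns to the barriers: the barrier in electronic energy above the reactant at its lowest located minimum at B3LYP-D3(BJ)/def2-SVP in the gas phase on the chair path, 20.8 kcal/mol, and that on the boat path, 21.3 kcal/mol, are about the same.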